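What can be read off the drawing before any number is asked for? The reactant `C[C:5](O/[C:6](N)=[CH:3]/O)=[O:8]` is an acetate. C5 carries a methyl group, the doubly bonded O8 and the ester oxygen. That ester oxygen leads on to C6, which also bears an amino group and is doubly bonded to C3. C3 holds a hydroxyl group and one hydrogen. In the product `C[C@:5]12O[C@@:6]1(N)[C@H:3](O)[O:8]2` two new single bonds are drawn. C5-C6 forms and closes a ring of three atoms through the ester oxygen. C3-O8 forms and closes a ring of four atoms made of C5, C6, C3 and O8. The C6-C3 bond drops to a single bond, and the C5-O8 bond drops to a single bond as well. The reacting atoms make a ring of four at the transition state.

What would one guess from that alone? The forecaster reasoned that two small fused rings on the same two carbons should cost a great deal of energy. It reasoned that the reactant would also give up the conjugation of its ester and of its amino-substituted double bond. The forecaster concluded that the step should run strongly against the energy, and that the transition state should therefore be late. On the two new bonds, the forecaster argued that C5 and C6 are held one atom apart by the ester oxygen and could begin to bond with small motion. The forecaster pictured C3 and O8 as starting apart, so that C3 would have to swing across to reach the oxygen. It expected C5-C6 to change before C3-O8, with one saddle point but a path in two stages. The amino and hydroxyl groups were expected to help somewhat, and the barrier was still expected to be very high.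

Two conventions have to be fixed before anything is checked. For the energies, energies are given in electronic energy at B3LYP-D3(BJ)/def2-SVP in the gas phase, unless something else is named, and a barrier is counted from the minimum at the reactant end of the path. For the bonds, by bond order is meant the Wiberg bond order in the IAO basis, by charge the IAO charge.

Where do the four reacting atoms stand at the start of the stretch, and what has been paid by then? The calculation gives that at 3% of the stretch of the path in which the bonds change the electronic energy at B3LYP-D3(BJ)/def2-SVP in the gas phase is 46.2 kcal/mol above the minimum at the reactant end of the path, with C5-C6 at 1.97 Å (bond order 0.11), C3-O8 at 2.42 Å (0.03).

Where on this stretch does the saddle point sit? According to the calculation, the transition state comes at 43% of the stretch of the path in which the bonds change. How high is it? The calculation gives a 71.4 kcal/mol barrier in electronic energy above the minimum at the reactant end of the path at B3LYP-D3(BJ)/def2-SVP in the gas phase. Beside it, on the same geometries, stands a 68.5 kcal/mol barrier in electronic energy above the minimum at the reactant end of the path at ωB97M-V/def2-TZVP//B3LYP-D3(BJ)/def2-SVP in the gas phase. On the height: the blind forecast of 55.0 kcal/mol for the barrier in electronic energy above the minimum at the reactant end of the path at B3LYP-D3(BJ)/def2-SVP in the gas phase came out 16.4 kcal/mol too low. On the place of the saddle point: the blind forecast that the transition state would be late does not hold: judged by how far the bond changes have come, the transition state is central.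

What is left to look at near the product end? The two new bonds, and the energy that remains. The calculation gives that at 95% of the stretch of the path in which the bonds change the electronic energy at B3LYP-D3(BJ)/def2-SVP in the gas phase is 47.2 kcal/mol above the minimum at the reactant end of the path, with C5-C6 at 1.45 Å (bond order 0.94), C3-O8 at 1.65 Å (0.78).

Does the path show one episode of bond change or two? On the shape: the blind forecast that the path would run in two stages does not hold: the path runs in one stage. And the sequence of the two new bonds? On that: the forecast that C5-C6 would change before C3-O8 along the path has the numbers leaning its way: they put C5-C6 ahead, though not by enough on every measure for a firm call.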